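The bonds to make and to break are named by the atom labels in `CC(C)/[CH:3]=[S+:6]/[O-:2].C[C:7](C(F)F)=[CH2:5]>>CC(C)[C@@H:3]1[S:6][O:2][CH2:5][C@:7]1(C)C(F)F`. The step drawn here, read from left to right, is a 1,3-dipolar cycloaddition of a sulfine (a thiocarbonyl oxide) to an alkene.

Two bonds have to be made, C3-C7 and O2-C5. Nothing has to be broken outright. C3-S6 drops to a single bond, and C7-C5 drops to a single bond. S6-O2 is drawn as a single bond on both sides of the arrow.

The sulfine supplies three reacting atoms in a row: C3, S6 and O2. C3 carries a hydrogen and an isopropyl group and is double-bonded to S6. S6 carries a formal positive charge. O2 is bonded to S6 alone and carries a formal negative charge.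

The alkene supplies the other two reacting atoms, C7 and C5. C5 is a methylene end with two hydrogens. C7 bears no hydrogen: it carries a methyl group and a difluoromethyl group. The two ends of the double bond are different, so the drawing has to say which end meets which atom of the sulfine, and it joins C7 to C3 and C5 to O2.

At the saddle point the reacting atoms form a ring of five atoms, and the transition state is exo. Endo and exo go by the alkene's methyl group here, and not by its difluoromethyl group.

The product has lost both formal charges and gained a five-membered ring of one sulfur, one oxygen and three carbons. C3 and C7, now neighbours, are both stereocentres as drawn, C3 with its hydrogen and isopropyl group and C7 with its methyl and difluoromethyl groups, while C5 is a methylene bonded to O2.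

Counted from the separated molecules: electronic energies, gas phase, geometries from B3LYP-D3(BJ)/def2-SVP throughout. This step's barrier is 21.4 kcal/mol at M06-2X/def2-TZVP and 21.9 kcal/mol at ωB97M-V/def2-TZVP: it moves by +0.5 kcal/mol. The class's own record, 423 steps computed alike: a median move of +0.3 kcal/mol, eight of ten from -0.3 kcal/mol to +0.8 kcal/mol: this step lies inside that span. The class's median move, +0.3 kcal/mol, is small: what counts on a next step of this class computed alike is the allowance: the barrier at M06-2X/def2-TZVP with the median added came within 0.6 kcal/mol of the barrier at ωB97M-V/def2-TZVP in eight of ten or more of these steps. On this step itself 21.4 kcal/mol with the median added gives 21.7 kcal/mol, 0.2 kcal/mol from the 21.9 kcal/mol at ωB97M-V/def2-TZVP: within that allowance.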